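Let us begin with what is drawn on the board: `C[C:1]1=[C:3](C)[C@H:5](c2cccnc2)[C:6]1=O>>C[C:1](/[C:3](C)=[CH:5]\c1cccnc1)=[C:6]=O`. On the left we have a four-membered carbon ring with a ketone in it. Going round it, C6 carries the carbonyl oxygen, and C1 and C3 each carry a methyl group, with the ring's double bond between them. C5 carries one hydrogen and a pyridine ring, and it is bonded to both C3 and C6. On the right the four-membered ring is gone, and we have an open chain. C6 still carries its oxygen, and C5 keeps its hydrogen and its pyridine ring. As drawn, from left to right, this step is an electrocyclic ring opening of a cyclobutenone to a vinylketene.

Now we compare the two sides bond by bond. C6-C5 breaks. C6-C1 rises to a double bond. C3-C5 rises to a double bond as well. C1-C3 drops to a single bond. That is what the drawing tells us about the bonds, and it carries no energy with it.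

The saddle point and the minima on both sides of it were optimised at B3LYP-D3(BJ)/def2-SVP in gas phase, and every further level we write up here is a single point on those structures. How high is the barrier to this opening? What separates the two ends of the path? And what does each further level give for these two quantities?

Unless something else is named, an energy here is an electronic energy at B3LYP-D3(BJ)/def2-SVP in the gas phase, and a barrier is counted from the minimum at the reactant end of the path. For this opening the calculation finds a 26.6 kcal/mol barrier above the minimum at the reactant end of the path, in electronic energy at B3LYP-D3(BJ)/def2-SVP in the gas phase. The two ends of the path are separated by a reaction energy of 4.3 kcal/mol between the minima at the two ends of the path, in electronic energy at B3LYP-D3(BJ)/def2-SVP in the gas phase.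

Let us stay with the same basis set and write B3LYP/def2-SVP next on the board. This single point gives a 27.7 kcal/mol barrier above the minimum at the reactant end of the path, in electronic energy at B3LYP/def2-SVP//B3LYP-D3(BJ)/def2-SVP in the gas phase. For the two ends we now have a reaction energy of 5.7 kcal/mol between the minima at the two ends of the path, in electronic energy at B3LYP/def2-SVP//B3LYP-D3(BJ)/def2-SVP in the gas phase. Going from B3LYP-D3(BJ)/def2-SVP to B3LYP/def2-SVP//B3LYP-D3(BJ)/def2-SVP, in electronic energy in the gas phase, raises the barrier, counted from the minimum at the reactant end of the path, by 1.1 kcal/mol.

What do we get with M06-2X/6-31G(d), where functional and basis set both differ from those of the optimisation? The computed result is a 31.0 kcal/mol barrier above the minimum at the reactant end of the path, in electronic energy at M06-2X/6-31G(d)//B3LYP-D3(BJ)/def2-SVP in the gas phase. Beside it we write a reaction energy of 5.9 kcal/mol between the minima at the two ends of the path, in electronic energy at M06-2X/6-31G(d)//B3LYP-D3(BJ)/def2-SVP in the gas phase. Going from B3LYP-D3(BJ)/def2-SVP to M06-2X/6-31G(d)//B3LYP-D3(BJ)/def2-SVP, in electronic energy in the gas phase, raises the barrier, counted from the minimum at the reactant end of the path, by 4.4 kcal/mol.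

One name remains on our list, ωB97X-D/def2-TZVP, and it comes with a basis set of its own. On these structures we get a 31.5 kcal/mol barrier above the minimum at the reactant end of the path, in electronic energy at ωB97X-D/def2-TZVP//B3LYP-D3(BJ)/def2-SVP in the gas phase. Next to that goes a reaction energy of 7.4 kcal/mol between the minima at the two ends of the path, in electronic energy at ωB97X-D/def2-TZVP//B3LYP-D3(BJ)/def2-SVP in the gas phase. Going from B3LYP-D3(BJ)/def2-SVP to ωB97X-D/def2-TZVP//B3LYP-D3(BJ)/def2-SVP, in electronic energy in the gas phase, raises the barrier, counted from the minimum at the reactant end of the path, by 4.9 kcal/mol.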